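`O=c1o[cH:7][c:3](C(F)(F)F)[cH:8][cH:4]1.C[C:1]#[C:9]Br>>C[C:1]1=[C:9](Br)[C@@H:4]2C(=O)O[C@H:7]1[C:3](C(F)(F)F)=[CH:8]2`

`O=c1o[cH:7][c:3](C(F)(F)F)[cH:8][cH:4]1.CS[C:9]#[C:1]C>>CS[C:9]1=[C:1](C)[C@H:7]2OC(=O)[C@@H:4]1[CH:8]=[C:3]2C(F)(F)F`

The two reactions drawn here belong to one class: read from left to right, each is a Diels-Alder reaction of a 2-pyrone with an alkyne.

The single change lies on C9 of the alkyne: the bromo member carries a bromine atom there, the methylthio member a methylthio group bound through its sulfur atom. The alkyne's other carbon, C1, bears a methyl group in both. The partner in both members is the same pyrone, a six-membered ring made up of the carbonyl carbon, the ring oxygen, and then C7, C3, C8 and C4. C7 stands next to the ring oxygen, C4 stands next to the carbonyl carbon, and C3 bears a trifluoromethyl group. The ring double bonds C3-C7 and C4-C8 make up the diene, with C4 and C7 as its ends.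

In both members two bonds form, C4-C9 and C7-C1, and as drawn no bond breaks outright. C3-C7 and C4-C8 each drop to a single bond, C8-C3 rises to a double bond, and the triple bond C9-C1 becomes a double bond. The changed group sits directly on a reacting atom: C9 gains a bond to C4. Each product is a bicyclic compound with C4 and C7 as bridgeheads, linked by three two-atom bridges: C9 and C1, C8 and C3, and the carbonyl carbon with the ring oxygen. The bromine atom of the bromo member's product and the methylthio group of the methylthio member's product both stand on C9, beside C4, with the methyl group on C1, beside C7.

The two barriers have the same kind of zero: the separated molecules; gaps of 1.0 kcal/mol or less are left uncalled; every barrier below is an electronic energy in the gas phase; one set of geometries, from B3LYP-D3(BJ)/def2-SVP, serves both levels.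

At M06-2X/def2-TZVP the barrier is 25.4 kcal/mol for the bromo member and 20.1 kcal/mol for the methylthio member; the methylthio member's is the lower by 5.3 kcal/mol.

The bromo member comes to a barrier of 24.1 kcal/mol at ωB97M-V/def2-TZVP, the methylthio member to one of 21.2 kcal/mol; the gap is 2.9 kcal/mol, and the lower barrier is the methylthio member's.

Going from M06-2X/def2-TZVP to ωB97M-V/def2-TZVP, the barrier of the bromo member moves by -1.3 kcal/mol, that of the methylthio member by +1.1 kcal/mol: the gap (the methylthio member's barrier less the bromo member's) goes from -5.3 kcal/mol to -2.9 kcal/mol and so moves by 2.4 kcal/mol.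

Over 533 counted pairs, made of 315 reactions of this class, a barrier's move has a median size of 0.5 kcal/mol, a gap's move one of 0.3 kcal/mol, and eight of ten gaps move by no more than 0.6 kcal/mol; where the gap is called at M06-2X/def2-TZVP, in 319 pairs, the order holds at ωB97M-V/def2-TZVP in 273, turns in none and is too close to call in 46; this pair is among those counted.

Where a further pair of the class comes in, the gap at ωB97M-V/def2-TZVP is usually found within 0.6 kcal/mol of the gap at M06-2X/def2-TZVP; the barriers themselves move somewhat further: 0.5 kcal/mol in the median against 0.3 kcal/mol, less than twice as far; how true either level is lies outside these numbers.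

Worked on this pair: a move of 2.4 kcal/mol, beyond the allowance of 0.6 kcal/mol; the pair's order holds: the methylthio member has the lower barrier at M06-2X/def2-TZVP and at ωB97M-V/def2-TZVP.

How often such an estimate holds was counted on some computed cases of the class; for further cases it may hold less often.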